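The forecaster could see two structures, the bonds that change, the level and the medium. It could not see an energy, a length or a bond order. The step as drawn is `C[B:6](C)[CH2:9]/[CH:5]=[CH:1]/c1ccc(Br)cc1>>C[B:6](C)[C@@H:1](c1ccc(Br)cc1)[CH:5]=[CH2:9]`. As drawn, from left to right, this step is a 1,3-borotropic shift of an allylboron compound. What does the drawing itself say? B6 holds two methyl groups and the methylene carbon C9. C5 and C1 share the double bond, and C1 bears the bromophenyl ring. On the right, B6 sits on C1, which keeps its ring, and the double bond stands between C5 and C9. So B6-C1 forms and B6-C9 breaks, while C5-C1 drops to a single bond and C9-C5 rises to a double bond.

From this much, what might a reader infer? The forecaster pictured boron bonding to both ends of the allyl unit at once through its empty p orbital, and it judged such a shift to be facile. It reasoned that the ring on C1 would raise the barrier slightly above that of a bare allyl shift. It guessed a value for the barrier on those grounds. The forecaster reasoned that the double bond would lose its conjugation with the ring, so the step should be mildly uphill. It reasoned that the two boron-carbon interactions would be of the same kind, and it expected a transition state close to symmetric. It expected both partial bonds to be stretched beyond a normal single bond and to come out close in length. It expected B6-C1 to be marginally the longer of the two since the product side should lie higher in energy, but this reasoning is mistaken: by Hammond's postulate an uphill step favours a shorter forming bond. The forecaster concluded that the transition state should be central.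

Four things now have to be known: the height of the barrier, the length of each of the two boron-carbon bonds at the top of the path, and where that top lies between the two ends. A sceptic asks something plainer beforehand. Is there one top at all, with a single motion across it? The optimised structure has a single imaginary frequency of 273i cm-1. The path has a single stage.

How far is the departing bond stretched? The calculation begins with a B6-C9 distance of 1.59 Å at the reactant end of the path and arrives at a B6-C9 distance of 1.97 Å at the transition state. The forecast of 2.08 Å for B6-C9 was 0.11 Å too long, which counts as a hit.

And the bond that forms? Its end point is a B6-C1 distance of 1.60 Å at the product end of the path, and the structure at the top has a B6-C1 distance of 1.76 Å at the transition state. The forecast of 2.10 Å for B6-C1 was 0.34 Å too long. B6-C9 at the transition state, 1.97 Å, is longer than B6-C1, 1.76 Å. The forecast that B6-C1 would be the longer of the two does not hold.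

What does all this cost? An energy means nothing until its terms are named. The level is ωB97M-V/def2-TZVP//B3LYP-D3(BJ)/def2-SVP in the gas phase and the energies are given in electronic energy, unless something else is named; a barrier is counted from the minimum at the reactant end of the path. How far apart do the two ends of the path lie? Computed, the gap is a reaction energy of 3.9 kcal/mol in electronic energy between the minima at the two ends of the path at ωB97M-V/def2-TZVP//B3LYP-D3(BJ)/def2-SVP in the gas phase. And the climb itself? The path has a barrier of 12.9 kcal/mol in electronic energy above the minimum at the reactant end of the path at ωB97M-V/def2-TZVP//B3LYP-D3(BJ)/def2-SVP in the gas phase. The blind forecast of 15.0 kcal/mol for the barrier in electronic energy above the minimum at the reactant end of the path at ωB97M-V/def2-TZVP//B3LYP-D3(BJ)/def2-SVP in the gas phase was 2.1 kcal/mol too high.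

One question remains: how far have the bonds come at the top of the path? Lengths need a companion here, and for that companion the bond orders are of Wiberg's kind, in the IAO basis and the charges are IAO charges, at B3LYP-D3(BJ)/def2-SVP. Which bond orders stand there? The structure has B6-C1 with a bond order of 0.63 at the transition state and B6-C9 with a bond order of 0.47. Within the allyl carbons there are C9-C5 with a bond order of 1.39 and C5-C1 with a bond order of 1.15.

What of the charges, atom by atom? Boron starts with 0.35 e on B6 at the reactant end of the path and reaches 0.21 e on B6 at the transition state. The carbon it departs from starts with -0.38 e on C9 at the reactant end of the path and reaches -0.29 e on C9 at the transition state. The carbon it approaches starts with -0.15 e on C1 at the reactant end of the path and reaches -0.19 e on C1 at the transition state.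

Which bond carries the motion across the top? B6-C1 makes up 22% of the stretching of the two forming and breaking bonds in the imaginary mode, and B6-C9 makes up 78% of the stretching of the two forming and breaking bonds in the imaginary mode.

Now the progress itself. B6-C1 stands at 67% of its change in bond order at the transition state, and B6-C9 stands at 54% of its change in bond order. The two forming and breaking bonds have made 60% of their change in bond order on average, with a synchronicity of 0.89 at the transition state. The blind forecast that the transition state would be central does not hold: this is a late transition state.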